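In `COC(=O)[c:4]1nc[cH:2][n:8][n:6]1.c1ccc([C:9]#[CH:7])nc1>>COC(=O)[c:4]1nc[cH:2][c:9](-c2ccccn2)[cH:7]1.[N:8]#[N:6]`, two bonds have to be made, C4-C7 and C2-C9, and two have to be broken, C4-N6 and N8-C2.

The step drawn here, read from left to right, is a Diels-Alder reaction of a triazine or pyridazine with an alkyne in which dinitrogen leaves in the same kinetic step. From the saddle point the path followed at this level leads down to the aromatic ring and dinitrogen and passes the bicyclic adduct's geometry without stopping at a minimum.

The triazine carries three nitrogen atoms and three carbon atoms in a six-membered ring. N6 and N8 are neighbours in it and link C4 to C2, two carbons opposite one another in the ring. C4 bears a methyl ester group and is bonded on its other side to the third ring nitrogen; C2 bears a hydrogen and is bonded on its other side to the remaining ring carbon, which also bears a hydrogen. The alkyne partner is a pyridine ring with an ethynyl group on the ring carbon next to the pyridine nitrogen: C9 is the alkyne carbon joined to that ring, and C7 is the terminal alkyne carbon, which bears a hydrogen. The new ring of the product is a pyridine built from C4, C7, C9, C2 and the two triazine atoms on the far side of the ring, the third nitrogen and the carbon beside it. In this ring C4, with the ester group, neighbours C7, which bears a hydrogen, and C2, with its hydrogen, neighbours C9, which bears the pyridine ring of the alkyne. N6 and N8 leave as dinitrogen, two atoms joined by a triple bond.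

Geometries from B3LYP-D3(BJ)/def2-SVP; on them electronic energies in the gas phase, barriers from the separated molecules. This step's barrier is 14.8 kcal/mol at B3LYP-D3(BJ)/def2-SVP and 18.8 kcal/mol at ωB97M-V/def2-TZVP: it moves by +4.0 kcal/mol. In its class, 296 steps computed alike, the same change comes to +4.1 kcal/mol in the median and to between +3.0 kcal/mol and +6.4 kcal/mol in eight of ten: this step lies inside that span. Take what B3LYP-D3(BJ)/def2-SVP gives for the barrier of a next step computed alike, add the class's median, and the result estimates the ωB97M-V/def2-TZVP barrier within an allowance of 2.3 kcal/mol: in eight of ten cases or more a counted step stayed within the allowance. The bare distance between this step's two barriers is 4.0 kcal/mol; the sum comes to 18.9 kcal/mol with the median, 0.1 kcal/mol away: within the allowance. This step is one of the 296 steps counted.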